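The forecaster saw the two drawn structures, the list of bonds that change and the method to be used, and it saw no energy, no length and no bond order. The reactant `Fc1ccc([C@H:3]([CH2:4][CH:2]=[CH2:6])[CH:5]=[CH2:1])cc1` carries on C3 the fluorinated aryl ring, a vinyl group made of C5 and C1, and an allyl group made of C4, C2 and C6. The product `Fc1ccc(/[CH:3]=[CH:5]/[CH2:1][CH2:6][CH:2]=[CH2:4])cc1` has the same atoms joined differently. C4-C3 breaks and C6-C1 forms. In the drawn structures C3-C5 rises to a double bond, and C5-C1 drops to a single bond. On the other arm C2-C4 rises to a double bond, and C6-C2 drops to a single bond. The six labelled carbons close a ring of six atoms at the saddle point, in the chair shape.

The forecaster reasoned that the new double bond next to the aryl ring would make the step release energy. That release was expected to pull the transition state toward the reactant side. The forecaster argued that the aryl ring on C3 should stabilise the allylic or radical character growing at the ends of the breaking bond. From this it expected a barrier below that of the unsubstituted diene, and it expected C4-C3 to be stretched further than in the parent case. The forecaster thought that C6-C1 would stay tighter, since neither of its ends carries a stabilising group. The remote fluorine was expected to matter little for the barrier. The forecaster assumed that the dispersion correction would trim the barrier a little further by helping the compact chair.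

The geometry of the saddle point comes first. For the breaking bond the optimised structure has a C4-C3 distance of 1.55 Å at the reactant end of the path, and then a C4-C3 distance of 2.12 Å at the transition state. The forecast of 2.12 Å for C4-C3 was exactly right, which counts as a hit. The forming bond, which ends with a C6-C1 distance of 1.55 Å at the product end of the path, shows a C6-C1 distance of 2.20 Å at the transition state. On this second length, the forecast of 1.94 Å for C6-C1 was 0.26 Å too short.

The height of the saddle point is the next question, and it needs a convention: what follows is electronic energy at PBE0-D3(BJ)/def2-SVP on geometries from B3LYP-D3(BJ)/def2-SVP in the gas phase wherever nothing else is named, with each barrier counted from the reactant at its lowest located minimum. The calculation finds a barrier in electronic energy above the reactant at its lowest located minimum at PBE0-D3(BJ)/def2-SVP//B3LYP-D3(BJ)/def2-SVP in the gas phase that comes to 30.1 kcal/mol. As to this height, the blind forecast of 29.0 kcal/mol for the barrier in electronic energy above the reactant at its lowest located minimum at PBE0-D3(BJ)/def2-SVP//B3LYP-D3(BJ)/def2-SVP in the gas phase was 1.1 kcal/mol too low, which counts as a hit. The two sides of the reaction differ by a reaction energy of -6.0 kcal/mol in electronic energy between the separate, relaxed molecules of the two sides at PBE0-D3(BJ)/def2-SVP//B3LYP-D3(BJ)/def2-SVP in the gas phase.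

What remains is where on the path the saddle point lies. For this question the bond orders are of Wiberg's kind, in the IAO basis and the charges are IAO charges, at B3LYP-D3(BJ)/def2-SVP. Computed for the two sigma bonds are a bond order of 0.39 for C6-C1 at the transition state and a bond order of 0.45 for C4-C3. C6-C1 has covered 40% of the way to its product bond order, and C4-C3 has covered 54% of the way to its product bond order. On average the two forming and breaking bonds stand at 47% of their change in bond order. Along the path the bonds change in one stage, with a synchronicity of 0.85 at the transition state. The blind forecast that the transition state would be early does not hold: this is a central transition state.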